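One drawing is all there is to begin with: `c1(ccc(cc1)S(=O)(Nc1[c:7](Cl)[cH:8][c:4](cc1)O)=O)-c1ccccc1.[CH3:6]>>C1=C[C:4]([C@H:8]([CH3:6])[C:7](=C1NS(c1ccc(-c2ccccc2)cc1)(=O)=O)Cl)O`.

The forecaster thought of a methyl radical attacking C8, the ring carbon with a hydrogen. It reasoned that C8 would turn tetrahedral and that the ring would become a radical with its spin spread over C4, C7 and the carbon bearing nitrogen, but it was mistaken about that last carbon, which is meta to C8; the third spin-bearing site is the CH para to C8.

The drawing shows an addition of a small carbon radical to a ring carbon of a six-membered aromatic ring.

The substrate carries a hydroxyl group on C4 and a chlorine on C7, and C8 lies between them. The methyl radical brings C6, and the bond drawn as new is C8-C6.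

How high should the barrier be? The forecaster judged the methyl radical to be close to neutral, so polar effects should be small. It reasoned that the groups on the spin-bearing carbons should ease the electronic barrier only slightly relative to plain benzene. The two groups beside C8 should add a small penalty. The forecaster argued that entropy would dominate the free energy barrier, since two species combine into one. The forecaster concluded that this entropic cost should come on top of the electronic part.

And the forming bond? The forecaster reasoned that the step should release energy, since the new bond should outweigh what the ring gives up. It expected an early transition state, so C8-C6 should remain stretched there.

Now for the energies. Numbers mean gas-phase free energy (1 atm, 298 K, low modes after Grimme), measured from the isolated molecules. A neural network potential named OrbMol v2 produced both energies and geometries.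

This step has a barrier of 16.7 kcal/mol. The blind guess of 16.5 kcal/mol for the barrier turned out 0.2 kcal/mol too low. The path started from a single starting conformer.

How do the two sides of the drawing compare? The calculation reports a -7.5 kcal/mol reaction energy between the isolated, relaxed molecules of the two sides.

Which lengths change in the ring? C4-C8 and C8-C7 each drop to a single bond in the drawn product. The computation shows C4-C8 of length 1.39 Å at the path's start and C8-C7 at 1.38 Å at the start of the path. Beside them stand C4-C8 at 1.41 Å in the transition state and C8-C7 at 1.41 Å at the saddle. Then come C4-C8 at 1.50 Å at the path's product end and C8-C7 at 1.50 Å at the product end of the path, along with a C8-C6 distance of 1.54 Å at the product end.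

One distance remains to be read. The computed geometry puts C8-C6 at 2.19 Å at the saddle. The forecast of 2.31 Å for C8-C6 was 0.12 Å too long. The potential approximates ωB97M-V/def2-TZVPD. A correction fitted to DFT on like steps raised the energy of the separated reactants by four tenths of a kcal/mol.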